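Which bonds have to be made and broken in `O=[C:7]1[CH:8]=[C:6](c2ccoc2)[C@H:2]1F>>O=[C:7]=[CH:8]/[C:6](c1ccoc1)=[CH:2]/F`? The step drawn here, read from left to right, is an electrocyclic ring opening of a cyclobutenone to a vinylketene. What do you have on the left? You have a four-membered carbon ring that carries a ketone group and one ring double bond. Read it by its labels: C7 holds the carbonyl oxygen and is bonded to C8 and C2; C8 carries a hydrogen and is double-bonded to C6; C6 carries a furan ring and is bonded to C2; C2 carries a fluorine and a hydrogen and is a stereocentre as drawn. Which bond is lost? C7-C2 breaks, and the ring opens. Does any pair of atoms that were apart on the left become bonded on the right? No. What is new on the right, then? C7-C8 rises to a double bond, C6-C2 rises to a double bond, and C8-C6 drops to a single bond. You now have an open chain of four carbons, and its ketene unit runs from the oxygen through C7 to C8. C2, with its fluorine, is an alkene carbon and no stereocentre, and you see its double bond drawn with a defined geometry. Reaction energies are differences between the reactant and the product, each at its lowest located minimum; both levels are run on one set of geometries, from B3LYP-D3(BJ)/def2-SVP; all energies are electronic energies in the gas phase. This step's reaction energy is -0.2 kcal/mol at B3LYP-D3(BJ)/def2-SVP and 2.8 kcal/mol at ωB97M-V/def2-TZVP; that is a shift of +3.0 kcal/mol; so the reaction energy changes sign with the level. For this class (919 counted steps), the shift has a median of +2.6 kcal/mol, eight of ten from +1.2 kcal/mol to +4.1 kcal/mol; this step, one of those counted, lies inside that span. On a further step of the class, add 2.6 kcal/mol to its reaction energy at B3LYP-D3(BJ)/def2-SVP to estimate the one at ωB97M-V/def2-TZVP, allowing 1.5 kcal/mol (how far the span above reaches from its median); the margin tells how well the one level can stand in for the other in this class, not how accurate either is. For this step the rule yields -0.2 kcal/mol plus 2.6 kcal/mol, that is 2.4 kcal/mol, against 2.8 kcal/mol at ωB97M-V/def2-TZVP; 0.4 kcal/mol apart, inside the margin.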